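What the forecaster had before it was one step drawn as structures, `C(O[C@@](C1[C@H]2CN[C@H](C(=O)O)[C@H]2ON=1)([O-:6])[NH+:9]1CCCC1)C(F)(F)F.[nH:7]1[c:8](=[O:4])cccc1>>C(F)(F)(F)CO[C@@]([OH:6])([N:9]1CCCC1)C1[C@@H]2[C@@H]([C@H](NC2)C(=O)O)ON=1.c1c[n:7][c:8]([OH:4])cc1`, together with the list of bonds that change and the question of how high the barrier stands and how long the breaking bonds are at the transition state. It had no number from the calculation: no energy, no length and no bond order.

In kind, the step is a proton relay through 2-pyridone that turns a zwitterionic tetrahedral adduct into the neutral one.

In the drawing, the tetrahedral carbon of the substrate bears the trifluoroethoxy group, O6 with a formal negative charge, and N9 with a formal positive charge and the hydrogen H9. The pyridone has H7 on N7 and the carbonyl oxygen O4 on C8. Two bonds form, O6-H7 and H9-O4, and two break, N9-H9 and N7-H7. On the right of the arrow, neither O6 nor N9 bears a formal charge.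

The forecaster reasoned that in the gas phase nothing would stabilise the separated charges of the substrate. It argued that removing that separation should release a great deal of energy, even after paying for the tautomer change of the pyridone. From this the forecaster concluded that the barrier should be small.

The forecaster judged the alkoxide oxygen O6 to be by far the strongest base present. It expected H7 to be the further moved of the two protons, and it pictured H7 near the midpoint between N7 and O6 at the transition state. The forecaster reasoned that O4 would become strongly basic only once N7 had lost its proton. N9-H9 should therefore be only moderately stretched at the transition state.

The energies and coordinates were computed with OrbMol v2 (a neural network potential).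

Gas-phase electronic energy is meant, counted from the reactant-side minimum; in that minimum the molecules form a single complex.

The height of the barrier is the question to take up now. For this step the calculation returns a barrier of 6.2 kcal/mol. The barrier starts from a single arrangement and conformer of the partners, and a lower one may exist.

The blind forecast of 3.0 kcal/mol for the barrier ended up 3.2 kcal/mol too low.

The new bonds to the two oxygen atoms come next. O6-H7 at the saddle point, 1.13 Å, is shorter than H9-O4, 1.42 Å. The same two bonds appear as O6-H7 at 1.00 Å at the product end and H9-O4 at 1.01 Å at the product end.

Bond orders are Wiberg values, by GFN2-xTB. The two new bonds show O6-H7 with a bond order of 0.53 in the transition state and H9-O4 with a bond order of 0.24. The two bonds that break show N9-H9 with a bond order of 0.64 and N7-H7 with a bond order of 0.34. In the pyridone, the calculation gives O4-C8 with a bond order of 1.38.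

That leaves the lengths of the two bonds that break. On N7 of the pyridone, the optimised structures have an N7-H7 length of 1.05 Å in the path's first minimum and N7-H7 at 1.38 Å at the saddle.

The guess of 1.30 Å for N7-H7 proved 0.08 Å too short.

For H9 on N9, the calculation reports N9-H9 at 1.04 Å at the reactant end of the path and N9-H9 at 1.12 Å at the saddle.

The forecast of 1.15 Å for N9-H9 was 0.03 Å too long. The potential stands in for ωB97M-V/def2-TZVPD. To agree with DFT on similar steps, the energy of the saddle point was lowered by three tenths of a kcal/mol. Electronic energies contain no zero-point energy, while a hydrogen moves in this step.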